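Problem. A methyl ester breaks up into an aldehyde and formaldehyde: `CNC[C:3](=O)[O:6][CH3:5]>>CNC[CH:3]=O.[O:6]=[CH2:5]`. How high is the barrier, and how long are C3-H5, C5-H5 and C3-O6 at the transition state? The answer is wanted in the following convention. The data set of Grambow, Pattanaik and Green gives the saddle point and the energies at B97-D3/def2-mSVP: electronic energies with zero-point energy in the gas phase, each side as the set optimised it, the molecules of a side together as one complex. Ours, at B3LYP-D3(BJ)/def2-SVP on the set's geometries, are the bond orders (Wiberg, IAO basis), the IAO charges and any energy named at that level. The set checked that the motion of the imaginary mode fits the bonds that change, and it reports no path followed down from the saddle point.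

Solution. Begin with what the drawn structures show. In the reactant, `CNC[C:3](=O)[O:6][CH3:5]`, the carbonyl carbon C3 carries the ester oxygen O6, O6 carries the methyl carbon C5, and H5 is one of the hydrogens on C5. In the products, `CNC[CH:3]=O` and `[CH2:5]=[O:6]`, the former H5 sits on C3, and O6 and C5 belong to formaldehyde. Reading one side against the other, C3-H5 forms, C5-H5 breaks and C3-O6 breaks, while O6-C5 rises to a double bond. The reacting atoms C3, O6, C5 and H5 form a ring of four atoms at the transition state.

What would one expect for the height of the barrier? The forecaster reasoned that a ring this tight would be costly and that a hydrogen handed from carbon to carbon would have poor overlap. It reasoned that the ester carbon-oxygen bond should be strengthened by the neighbouring carbonyl group, so that nothing would pay for the cost. The forecaster judged the amine side chain too remote to change the picture. For the geometry, the forecaster expected the ester bond to be stretched but not gone. It pictured the hydrogen sitting roughly evenly between its two carbons, with its old bond to the methyl carbon elongated.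

Now the height. The calculation finds a barrier of 66.7 kcal/mol above the reactant. On that figure, the blind forecast of 72.0 kcal/mol for the barrier was 5.3 kcal/mol too high. The two sides differ by a reaction energy of 27.2 kcal/mol. For the way back there is a reverse barrier of 39.5 kcal/mol above the products' complex.

Next the ring itself. The optimised saddle point has 1.34 Å for C3-H5 and 1.44 Å for C5-H5 and 1.85 Å for C3-O6 at the transition state. For reference, the ester has C5-H5 measuring 1.10 Å in the reactant and C3-O6 measuring 1.36 Å. The blind forecast of 1.50 Å for C5-H5 at the transition state was 0.06 Å too long, which counts as a hit. As for the ester bond, the forecast of 2.00 Å for C3-O6 was 0.15 Å too long, which counts as a hit. How far has each bond come in bond order? C3-H5 has made 51% of its change in bond order, and C5-H5 has made 60% of its change in bond order. C3-O6 has made 64% of its change in bond order. Where the saddle point lies between the two sides: the saddle point is central.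

In short: a barrier of 66.7 kcal/mol above the reactant at B97-D3/def2-mSVP; C3-H5 at 1.34 Å and C5-H5 at 1.44 Å and C3-O6 at 1.85 Å at the transition state.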